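Let us put the step on the board and read it group by group: `COC/[CH:2]=[N+:8]1/CCC(=O)[N-:7]1.[CH2:5]=[O:1]>>COC[C@@H:2]1[N:8]2CCC(=O)[N:7]2[O:1][CH2:5]1`. C2 carries a methoxymethyl group and is drawn doubly bonded to N8. N8 bears the formal positive charge and N7 the formal negative charge. The two nitrogens are bonded to each other, and N7 sits next to a carbonyl group inside the ring. The larger partner has one ring, of five atoms: the two nitrogens, two methylene groups and the carbonyl carbon. The smaller partner is formaldehyde, with C5 and O1 joined by a double bond and two hydrogens on C5.

Two bonds form: C2-C5 and N7-O1. C2-N8 drops to a single bond, and C5-O1 drops to a single bond. O1 keeps its bond to C5 and takes on a new one to N7. The methoxymethyl group stays on C2, and the ring carbonyl group stands untouched in both structures. The formal charges on N7 and N8 are gone in the product as drawn. That product holds two five-membered rings that share the nitrogen-nitrogen bond.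

The step drawn here, read from left to right, is a 1,3-dipolar cycloaddition of an azomethine imine to a carbonyl group. This way round is one of two ways in which these two partners could add; calculation alone does not settle which way such partners take in an experiment.

Now we fix our terms for the path. Here the level is B3LYP-D3(BJ)/def2-SVP in the gas phase, energies are told in electronic energy and a barrier is measured from the complex of the two partners, save where something else is named. The bond orders are of Wiberg's kind, in the IAO basis.

C2 and C5 are one pair of atoms to watch, N7 and O1 the other. In the calculation, the point at 25% of the stretch of the path in which the bonds change has an electronic energy at B3LYP-D3(BJ)/def2-SVP in the gas phase of 16.3 kcal/mol above the complex of the two partners, with 2.24 Å for C2-C5 (bond order 0.21), 2.40 Å for N7-O1 (0.09). We stay with C2-C5 and N7-O1 at the next point. Here the point at 57% of that stretch has an energy of 23.8 kcal/mol, with 1.77 Å for C2-C5 (bond order 0.67), 2.16 Å for N7-O1 (0.30). The point at 57% of that stretch is not the path's end: its energy stands 4.1 kcal/mol above the minimum at the product end of the path. The calculation gives a reaction energy that comes to 19.7 kcal/mol between the minima at the two ends of the path, in electronic energy at B3LYP-D3(BJ)/def2-SVP in the gas phase.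

How high is the barrier for this step? The optimised path has a barrier of 23.8 kcal/mol above the complex of the two partners, in electronic energy at B3LYP-D3(BJ)/def2-SVP in the gas phase. Beside it stands a barrier of 25.9 kcal/mol above the complex of the two partners, in electronic energy at ωB97M-V/def2-TZVP//B3LYP-D3(BJ)/def2-SVP in the gas phase.

Where does the transition state lie? At the transition state the two forming bonds stand, on average, at 51% of their change in bond order; under 40% counts as early and over 60% as late, so it is central; the per cent of the stretch measures something else, the place on the way.

Do C2-C5 and N7-O1 change together or one after the other? Along the path C2-C5 changes before N7-O1. C2-C5 is half changed at 46% of the stretch of the path in which the bonds change, and N7-O1 is half changed at 71% of that stretch.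

Which of the two has come further at the transition state? At the transition state, C2-C5 is further along than N7-O1.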